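Each reacting carbon is the carbonyl carbon of an amide, with an oxygen and an amino group on it: `C[C:7](=O)[NH2:8].N[CH:6]=O>>C[C:7](=O)[C:6](N)=O.[NH3:8]`. In this step, as in every member of its class, a carbon-carbon bond forms, a hydrogen-nitrogen bond forms, a carbon-hydrogen bond breaks and a carbon-nitrogen bond breaks; the members are steps that start from two molecules, all from a public data set and recomputed here. Membership goes by the changing bonds and by which of them share an atom, not by what else the molecules bear; the largest member has 10 non-hydrogen atoms. One molecule, `C[C:7]([NH2:8])=O`, is acetamide. Its carbonyl carbon C7 carries a methyl group, a doubly bonded oxygen and the amino nitrogen N8, which bears two hydrogens. The other molecule, `N[CH:6]=O`, is formamide. Its carbonyl carbon C6 carries a doubly bonded oxygen, an amino group and the hydrogen H6. On the acetamide side, the C7-N8 bond breaks and the amino group leaves C7. On the formamide side, the C6-H6 bond breaks and H6 leaves C6. H6 passes to N8, and the N8-H6 bond forms. C6 takes the open place on C7, and the C7-C6 bond forms. At the saddle point the reacting atoms form a ring of four atoms, running C7, N8, H6, C6. What is new in `C[C:7](=O)[C:6](N)=O` is the new C7-C6 bond, which joins two carbonyl carbons directly: C7 now bears the methyl group, its oxygen and C6, and C6 bears its amino group, its oxygen and C7. The other product, `[NH3:8]`, is ammonia, with H6 as the third hydrogen on N8. The geometries come from B3LYP-D3(BJ)/def2-SVP; the barriers, electronic energies in the gas phase, count from the separated molecules. Between B3LYP/def2-SVP and B3LYP-D3(BJ)/def2-SVP this step's barrier moves by -5.2 kcal/mol: from 70.1 kcal/mol to 64.9 kcal/mol. In its class, 130 steps computed alike, the same change comes to -6.1 kcal/mol in the median and to between -7.7 kcal/mol and -4.8 kcal/mol in eight of ten: this step lies inside that span. A next step of this class computed alike: its barrier at B3LYP/def2-SVP plus the class's median, give or take 1.6 kcal/mol, is what to expect at B3LYP-D3(BJ)/def2-SVP: it held in eight of ten or more of these steps. Two distances for this step: 5.2 kcal/mol between its barriers at B3LYP/def2-SVP and at B3LYP-D3(BJ)/def2-SVP as they stand, 0.9 kcal/mol once the median is added (64.0 kcal/mol): the latter is within the allowance. This step is one of the 130 steps counted.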